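Start with what sits on the reacting atoms. In `[CH2:4]=[S+:9][O-:1].FC(F)(F)[C:7]#[CH:8]>>FC(F)(F)[C:7]1=[CH:8][CH2:4][S:9][O:1]1` the trifluoromethyl group stands on C7 of the alkyne, C8 carries one hydrogen, and C4 of the sulfine is a bare methylene end, with S9 between C4 and O1. As drawn, from left to right, this step is a 1,3-dipolar cycloaddition of a sulfine (a thiocarbonyl oxide) to an alkyne. The new bonds are C4-C8 and O1-C7, C4-S9 drops to a single bond, and C7-C8 drops from a triple to a double bond. The product ring holds five atoms: C7, C8, C4, S9 and O1.

From the drawing alone, the forecaster reasoned that the trifluoromethyl group would pull electron density out of the triple bond. It reasoned that the main cost would be bending the dipole and the alkyne. It expected a barrier below that of a neutral alkyne. For the reaction energy it reasoned that two sigma bonds in place of two pi bonds should pay well. It expected the weak sulfur-oxygen single bond in the ring to take some of that back. It expected a clearly downhill step.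

For the numbers, the level is ωB97M-V/def2-TZVP//B3LYP-D3(BJ)/def2-SVP in the gas phase and the energies are given in electronic energy, unless something else is named; a barrier is counted from the separated molecules. Counted that way, the calculation finds a barrier in electronic energy above the separated molecules at ωB97M-V/def2-TZVP//B3LYP-D3(BJ)/def2-SVP in the gas phase that comes to 19.9 kcal/mol. The blind forecast of 16.0 kcal/mol for the barrier in electronic energy above the separated molecules at ωB97M-V/def2-TZVP//B3LYP-D3(BJ)/def2-SVP in the gas phase came out 3.9 kcal/mol too low.

Now the kinds of energy, one at a time. Next along the line comes a barrier in electronic energy with zero-point energy above the separated molecules at ωB97M-V/def2-TZVP//B3LYP-D3(BJ)/def2-SVP in the gas phase that comes to 21.0 kcal/mol. Enthalpy brings a barrier in enthalpy above the separated molecules at ωB97M-V/def2-TZVP//B3LYP-D3(BJ)/def2-SVP in the gas phase that comes to 20.4 kcal/mol. Free energy gives a barrier in free energy (harmonic, 1 atm) above the separated molecules at ωB97M-V/def2-TZVP//B3LYP-D3(BJ)/def2-SVP in the gas phase that comes to 32.5 kcal/mol. The treatment of low modes after Grimme places each vibration's entropy between that of a harmonic oscillator and that of a free rotor, closer to the rotor the softer the vibration, while zero-point energy and enthalpy stay harmonic. That treatment yields a barrier in free energy (low modes after Grimme, 1 atm) above the separated molecules at ωB97M-V/def2-TZVP//B3LYP-D3(BJ)/def2-SVP in the gas phase that comes to 33.0 kcal/mol. Changing the standard state alone gives a barrier in free energy (harmonic, 1 M) above the separated molecules at ωB97M-V/def2-TZVP//B3LYP-D3(BJ)/def2-SVP in the gas phase that comes to 30.6 kcal/mol. Low modes and that standard state at once give a barrier in free energy (low modes after Grimme, 1 M) above the separated molecules at ωB97M-V/def2-TZVP//B3LYP-D3(BJ)/def2-SVP in the gas phase that comes to 31.1 kcal/mol.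

From where is the barrier counted? The two molecules also form a complex, and the count can start there. From that complex the calculation has a barrier in electronic energy above the complex of the two partners at ωB97M-V/def2-TZVP//B3LYP-D3(BJ)/def2-SVP in the gas phase that comes to 21.8 kcal/mol. The matching free energy is a barrier in free energy (low modes after Grimme, 1 M) above the complex of the two partners at ωB97M-V/def2-TZVP//B3LYP-D3(BJ)/def2-SVP in the gas phase that comes to 24.1 kcal/mol. Counted from the complex of the two partners the barrier in electronic energy at B3LYP-D3(BJ)/def2-SVP in the gas phase is 4.0 kcal/mol higher than counted from the separated molecules. Keep basis-set superposition in mind: with a double-zeta basis, partners that sit close use each other's basis functions, so the complex and the saddle point both come out a few kcal/mol too low relative to the separated molecules.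

The path ends with a reaction energy in electronic energy between the minima at the two ends of the path at B3LYP-D3(BJ)/def2-SVP in the gas phase that comes to -65.7 kcal/mol. The step shows a reaction energy in electronic energy between the minima at the two ends of the path at ωB97M-V/def2-TZVP//B3LYP-D3(BJ)/def2-SVP in the gas phase that comes to -54.5 kcal/mol. It also shows a reaction energy in electronic energy between the separate, relaxed molecules of the two sides at ωB97M-V/def2-TZVP//B3LYP-D3(BJ)/def2-SVP in the gas phase that comes to -56.5 kcal/mol. The blind forecast of -38.0 kcal/mol for the reaction energy in electronic energy between the separate, relaxed molecules of the two sides at ωB97M-V/def2-TZVP//B3LYP-D3(BJ)/def2-SVP in the gas phase came out 18.5 kcal/mol too high.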